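Looking at `[CH:8]#[C:6]c1csc2c1sc(c2C)C(=O)O.[N:2](=[N+:1]=[N-:3])C1CCCCC1>>c1c(-[c:6]2[cH:8][n:3][n:1][n:2]2C2CCCCC2)c2c(c(c(s2)C(=O)O)C)s1`, the forecaster thought that much of the barrier would come from bending the azide and the alkyne out of linearity. As drawn, the step is a cycloaddition of an azide to a terminal alkyne that gives the 1,5-triazole. The forecaster saw the structures, the bonds that change, the method and what was asked, and no number.

In the substrate, C6 is bonded to a fused pair of thiophene rings and C8 carries the terminal hydrogen. The same ring system bears a methyl group and, on the neighbouring ring carbon, a carboxylic acid group. In the cyclohexyl azide, N2 bears the cyclohexyl group, N1 is the central nitrogen and N3 is the terminal nitrogen. Two bonds form: C8-N3 and C6-N2. The product holds a five-membered triazole ring. In the product, C6 is joined to the fused ring system and to N2, and C8 keeps its hydrogen.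

The forecaster judged that neither partner was strongly activated. Conjugation of the fused thiophene system with the alkyne should give a modest benefit. The remote carboxylic acid group should withdraw only slightly. The forecaster concluded that the barrier should stay close to that of an ordinary aryl alkyne. The secondary cyclohexyl group next to the aryl ring should add some cost, and attractive contact between the partners should offset part of it.

For the geometry, the forecaster reasoned that the terminal carbon C8 could approach the exposed terminal nitrogen N3 closely. Positive charge developing at C6 would be stabilised by the electron-rich aryl ring. The forecaster expected the C6-N2 contact between the two substituted centres to be the longer of the two forming bonds.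

What remains is how high the step stands and how far apart the reacting atoms are at the transition state. Behind the energies and geometries stands a neural network potential named OrbMol v2. The potential aims to copy ωB97M-V/def2-TZVPD. Energies and geometries both include a correction from a small network trained on related steps at the potential's target DFT level. Counting starts at the two partners' complex, with gas-phase electronic energy. The energy balance of the step is a reaction energy of -68.5 kcal/mol between the path's two minima. The height of the step comes out as a 24.4 kcal/mol barrier. The blind guess of 23.0 kcal/mol for the barrier lies 1.4 kcal/mol under the calculated value. A single arrangement and conformer of the partners was followed, and a lower one may exist.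

Now the bonds themselves. Charges and Wiberg bond orders come from GFN2-xTB. The forming bonds carry a bond order of 0.30 for C8-N3 at the saddle and a bond order of 0.23 for C6-N2. The triple bond of the alkyne appears with a bond order of 2.52 for C8-C6. The azide chain has a bond order of 1.49 for N2-N1 and a bond order of 2.06 for N1-N3.

The optimised structures give a C8-N3 separation of 2.11 Å at the saddle point and C8-N3 at 1.35 Å in the path's last minimum. The blind guess of 2.03 Å for C8-N3 at the saddle is 0.08 Å shorter than the calculated value. The other new bond appears with a C6-N2 distance of 2.16 Å in the transition structure and C6-N2 at 1.36 Å at the product end. The blind forecast of 2.25 Å for C6-N2 at the saddle is 0.09 Å longer than the calculated value.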